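Let us begin with what stays put on both sides of the step: the phenyl group on the benzene ring, and the amide whose nitrogen sits on that ring and whose carbonyl carbon carries a tetrahydropyran ring. Here is the step on our board: `[Au+:1]<-1(<-[C:4](C)#[C:2]1c1c([NH2:6])c(NC(=[O:5])C2CCOCC2)cc(c1)-c1ccccc1)<-[P:7](C)(C)C>>[Au:1](<-[P:7](C)(C)C)[C:2]1c2c([NH2+:6][C:4]=1C)c(NC(C1CCOCC1)=[O:5])cc(-c1ccccc1)c2`. Both energies and geometries rest on the neural network potential OrbMol v2. What sits on the metal? The ligands on Au1 at the start include trimethylphosphine. Beside it we read the alkyne C2-C4, held side-on by Au1, with a methyl group on C4 and the benzene ring on C2. What happens here is the attack of an ortho heteroatom on an aryl alkyne bound to gold. The attacker is the amine N6, which carries H6 and stands on the ring carbon next to the one holding C2, and O5 belongs to the amide carbonyl on the neighbouring side. As the drawing has it, C4-N6 forms while Au1-C4 breaks. In the final drawing, Au1 holds P7 and C2, and a new ring runs through C2, C4, N6 and two benzene carbons, with a positive sign on N6. The complex is a singly charged cation, taken without a counterion.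

Now we put our questions to the three points. How far has the attack gone at the saddle point? C4-N6 passes from 2.42 Å in the transition structure to 1.50 Å after the step. How does the metal let go of C4? Au1-C4 reads 2.65 Å at the saddle point, against 2.29 Å before the step and 3.06 Å after the step. What happens on the C2 side? At the saddle point Au1-C2 stands at 2.12 Å; it is 2.27 Å before the step and 2.06 Å after the step. At the transition state the angle Au1-C2-C4 comes to 101°; it is 75° before the step and 127° after the step. At the transition state the angle P7-Au1-C2 is 174°, after the step 180°. Does the alkyne stretch early? At the saddle point C2-C4 is 1.25 Å; it is 1.23 Å before the step and 1.34 Å after the step. What becomes of the contact between the amine and the amide carbonyl? H6···O5 passes from 1.8 Å through 1.9 Å in the transition state to 1.7 Å.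

We turn to the energies. OrbMol v2 approximates ωB97M-V/def2-TZVPD, and a small network taught at this level on similar steps corrected the electronic energies. Zero-point energy is left out of the electronic energies. Gas-phase electronic energy is meant, measured from the first minimum. On that scale we write down a climb of 8.9 kcal/mol to the saddle point. One starting conformer stands behind the barrier. Counted from the start, the final form is 20.7 kcal/mol lower. The profile ends with a barrier that comes to 29.6 kcal/mol for the way back.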